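Question: what does the step `C[Si](C)(C)C=[C:5]=[O:1].C[C:2](C)=[C:4]=O>>C[Si](C)(C)/C=[C:5]1\[O:1][C:4](=O)[C:2]1(C)C` join, through which atoms, and how is its reaction energy corrected?

One molecule on the left, `C[Si](C)(C)C=[C:5]=[O:1]`, carries a trimethylsilyl group and a hydrogen on the carbon next to C5, and C5 is doubly bonded to O1. Its partner, `C[C:2](C)=[C:4]=O`, carries two methyl groups on C2, and C2 is doubly bonded to C4. The step drawn here, read from left to right, is a [2+2] cycloaddition of two ketenes to a 4-alkylidene beta-lactone (the diketene type).

The right side holds a single molecule, `C[C:2]1(C)[C:4](=O)[O:1]/[C:5]1=C\[Si](C)(C)C`, built on a four-membered ring. Two bonds form. The new bond C2-C5 joins the carbon with the two methyl groups to the carbon that held O1. The new bond C4-O1 joins the oxygen of the silylated ketene to the ketene carbon of its partner. C2-C4 drops to a single bond, and C5-O1 drops to a single bond. Every pair of atoms bonded on the left is still bonded on the right. C4 becomes the carbonyl carbon of the lactone, and O1 becomes its ring oxygen. C5 is the ring carbon of the alkylidene unit. As drawn, the trimethylsilyl group stands on the same side of the double bond at C5 as O1.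

The level is B3LYP-D3(BJ)/def2-SVP in the gas phase, for geometries and harmonic frequencies too; the two reaction energies told here are taken between the separate, relaxed molecules of the two sides, as the product side's energy less the reactant side's; in this class two molecules become one. This step's reaction energy is -25.7 kcal/mol in electronic energy and -21.8 kcal/mol with zero-point energy: a correction of +3.9 kcal/mol. Zero-point energy is what vibrations hold even at absolute zero; one molecule made from two has more vibrations than the two had together. Over all 22,029 computed steps in which two molecules become one, whatever their class, none larger than 28 non-hydrogen atoms, the corrections have their median at +4.5 kcal/mol; +3.4 kcal/mol to +5.6 kcal/mol holds four in five; where no class is known, add 4.5 kcal/mol to the electronic reaction energy and keep a margin of 1.1 kcal/mol. That count is mostly of cycloadditions, though, and a whole class of any kind can lie outside its margin. Counting this class alone, 134 steps give a median correction of +4.1 kcal/mol, four in five between +3.8 kcal/mol and +4.7 kcal/mol; this step's own correction lies inside that range. The finer rule puts the reaction energy with zero-point energy of a further step of the class at its electronic reaction energy plus 4.1 kcal/mol, margin 0.6 kcal/mol, that range's farthest reach from its median; both margins are on the correction between the two kinds of energy, neither on the level's own error. This step by the coarser rule: -21.2 kcal/mol, against -21.8 kcal/mol from the calculation, a gap of 0.6 kcal/mol, inside that rule's margin of 1.1 kcal/mol. With the class known, -25.7 kcal/mol plus 4.1 kcal/mol comes to -21.6 kcal/mol, which leaves 0.2 kcal/mol to the computed -21.8 kcal/mol, inside the class's margin of 0.6 kcal/mol; of the two the class's rule lands nearer.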